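Question: which bonds have to be made and broken in the step `N#Cc1cccc([N+:9]([CH-:3][CH:7]=[CH2:6])=[CH2:1])c1>>N#Cc1cccc([N:9]2[CH:3]=[CH:7][CH2:6][CH2:1]2)c1`, between which labelled atoms, and what sits at those atoms?

As drawn, from left to right, this step is a 1,5-electrocyclisation of a C-vinyl azomethine ylide.

One bond has to be made, C1-C6, and no bond breaks as drawn. Three further bonds change their order: N9-C1 drops to a single bond, C7-C6 drops to a single bond, and C3-C7 rises to a double bond.

The reactant holds these atoms in an open chain of five, running C1, N9, C3, C7, C6. Each end of the chain is a methylene carbon: C1 bears two hydrogens and a double bond to N9, and C6 bears two hydrogens and a double bond to C7. Between them, C3 and C7 each bear one hydrogen, and no other substituent stands on either carbon. The chain carries two formal charges, a positive one on N9 and a negative one on C3. N9 has three neighbours: C1, C3 and the carbon of a benzene ring. That ring has a cyano group meta to the nitrogen, and neither the ring nor the cyano group has a bond that changes in this step.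

The product is neutral and has a new five-membered ring, closed by C1-C6 and made up of N9, C3, C7, C6 and C1. Its one ring double bond is C3-C7, which stands next to N9, and C1 and C6 are now ring methylene carbons. N9 keeps the benzene ring as its substituent.

The geometries come from B3LYP-D3(BJ)/def2-SVP; the barriers, electronic energies in the gas phase, count from the reactant at its lowest located minimum.

9.6 kcal/mol at B3LYP/def2-SVP, 8.6 kcal/mol at B3LYP-D3(BJ)/def2-SVP: this step's barrier moves by -1.0 kcal/mol between the two.

The 49 steps of its class computed alike show -0.5 kcal/mol in the median for that change, eight of ten between -1.0 kcal/mol and +0.1 kcal/mol: this step lies at the lower edge of that span.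

The class's median move, -0.5 kcal/mol, is small: what counts on a next step of this class computed alike is the allowance: the barrier at B3LYP/def2-SVP with the median added came within 0.6 kcal/mol of the barrier at B3LYP-D3(BJ)/def2-SVP in eight of ten or more of these steps.

On this step itself 9.6 kcal/mol with the median added gives 9.1 kcal/mol, 0.5 kcal/mol from the 8.6 kcal/mol at B3LYP-D3(BJ)/def2-SVP: within that allowance; without the median added the miss is 1.0 kcal/mol; this step is itself among the 49 steps counted.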